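The bonds to be made and broken stand in `CC(=O)N(C)c1cn[c:3]([N:4]=[N+:5]=[N-:6])[n:7]c1>>CC(=O)N(C)c1cn[c:3]2[n:4][n:5][n:6][n:7]2c1`: one bond forms, N7-N6. No bond breaks. The step drawn here, read from left to right, is an azide-tetrazole ring closure.

What does the drawing show around these atoms? The reactant has a six-membered ring with two nitrogens, and an azide chain hangs on one of its carbons. That carbon is C3. N4 is the chain's nitrogen on C3, N5 its middle nitrogen and N6 its end nitrogen. N7 is a ring nitrogen bonded to C3. On the ring carbon opposite C3 stands an amide group whose nitrogen carries a methyl group and an acetyl group. The product has a five-membered ring of four nitrogens and one carbon, fused to the six-membered ring.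

Which other bonds take part? C3-N4, N4-N5 and N5-N6 also belong to the change, and all stay in place from one side of the reaction to the other. In the reactant C3-N4 is drawn as a single bond, and N4-N5 and N5-N6 as double bonds. In the product all lie in the new aromatic ring.

That leaves the path itself. Where on it does the transition state lie, how high does it stand, is there a resting place between the two ends, and how do those two ends compare in energy? The bond to watch is N7-N6, and bond orders are Wiberg bond orders in the IAO basis. Unless something else is named, an energy here is an electronic energy at B3LYP-D3(BJ)/def2-SVP in the gas phase, and a barrier is counted from the minimum at the reactant end of the path.

On the climb, the atoms to look at are N6 and N7. At 26% of the stretch of the path in which the bonds change the electronic energy at B3LYP-D3(BJ)/def2-SVP in the gas phase is 22.6 kcal/mol above the minimum at the reactant end of the path, with N7-N6 at 2.17 Å (bond order 0.24).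

Where, then, is the transition state? The transition state lies at 49% of the stretch of the path in which the bonds change. Judged by how far the bond changes have come, the transition state is early.

At what point of the stretch is N7-N6 midway through its change? N7-N6 reaches half of its change at 59% of the stretch of the path in which the bonds change.

How high is the summit? The calculation places there a barrier in electronic energy above the minimum at the reactant end of the path at B3LYP-D3(BJ)/def2-SVP in the gas phase that comes to 24.7 kcal/mol. Beside it stands a barrier in electronic energy above the minimum at the reactant end of the path at ωB97M-V/def2-TZVP//B3LYP-D3(BJ)/def2-SVP in the gas phase that comes to 24.1 kcal/mol.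

Is there a resting place between the two ends of the path? The path runs in one stage.

What remains to look at is the new bond N7-N6 beyond the summit. At 97% of the stretch of the path in which the bonds change the electronic energy at B3LYP-D3(BJ)/def2-SVP in the gas phase is 10.8 kcal/mol above the minimum at the reactant end of the path, with N7-N6 at 1.43 Å (bond order 1.10). At 97% of that stretch the path is not yet at its end: the energy there lies 4.8 kcal/mol above the minimum at the product end of the path. The two ends differ by a reaction energy of 6.0 kcal/mol in electronic energy between the minima at the two ends of the path at B3LYP-D3(BJ)/def2-SVP in the gas phase.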